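`c1coc([C:2]2([N+:6](=[O:7])[O-:9])CC[CH2:4]2)c1`

What is the barrier of the step below, and on which choices does its value depend? The reactant holds a four-membered carbon ring. C2 is a ring carbon that carries a nitro group, bonded through N6, and a furan ring. C4 is the ring methylene next to C2 and carries H4. O7 and O9 are the two oxygens on N6. As drawn, the step runs `c1coc([C:2]2([N+:6](=[O:7])[O-:9])CC[CH2:4]2)c1>>[O:7]=[N:6][OH:9].c1coc([C:2]2=[CH:4]CC2)c1`.

As drawn, from left to right, this step is a five-centre loss of nitrous acid from a nitroalkane.

Reading the two sides of the drawing, H4-C4 breaks, C2-N6 breaks and H4-O9 forms, with H4 passing from C4 to O9. C4-C2 rises to a double bond. N6 leaves with both its oxygens and H4 as nitrous acid. The furan ring stays on C2. The other product still holds a four-membered ring.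

How high does the saddle point of this change lie? From which starting point does that height count? What becomes of it at other levels on the same structures, and in a surrounding medium?

Throughout, the level is ωB97M-V/def2-TZVP//B3LYP-D3(BJ)/def2-SVP in the gas phase, the energies are given in electronic energy and a barrier is counted from the reactant at its lowest located minimum, unless something else is named. Start with the height itself. In the calculation, the step has a barrier that comes to 45.7 kcal/mol above the reactant at its lowest located minimum, in electronic energy at ωB97M-V/def2-TZVP//B3LYP-D3(BJ)/def2-SVP in the gas phase.

The path through the saddle point also ends, on the reactant side, at a minimum, and that minimum is a starting point of its own. Counted from there, the same saddle point gives a barrier that comes to 44.7 kcal/mol above the minimum at the reactant end of the path, in electronic energy at ωB97M-V/def2-TZVP//B3LYP-D3(BJ)/def2-SVP in the gas phase.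

Now the level of theory, with the structures left as they are. Level after level on the same structures (the saddle point and the minima on both sides, from B3LYP-D3(BJ)/def2-SVP), the barrier in electronic energy above the reactant at its lowest located minimum in the gas phase reads 39.9 kcal/mol at B3LYP-D3(BJ)/def2-SVP, 49.9 kcal/mol at M06-2X/6-31G(d), 44.3 kcal/mol at ωB97X-D/6-311+G(d,p), 47.0 kcal/mol at ωB97X-D/def2-SVP and 45.7 kcal/mol at ωB97M-V/def2-TZVP. Three of these levels can each be set against the level that supplied the geometries. For the first, going from B3LYP-D3(BJ)/def2-SVP to M06-2X/6-31G(d)//B3LYP-D3(BJ)/def2-SVP, in electronic energy in the gas phase, raises the barrier, counted from the reactant at its lowest located minimum, by 10.0 kcal/mol. For the second, going from B3LYP-D3(BJ)/def2-SVP to ωB97X-D/6-311+G(d,p)//B3LYP-D3(BJ)/def2-SVP, in electronic energy in the gas phase, raises the barrier, counted from the reactant at its lowest located minimum, by 4.4 kcal/mol. For the third, going from B3LYP-D3(BJ)/def2-SVP to ωB97X-D/def2-SVP//B3LYP-D3(BJ)/def2-SVP, in electronic energy in the gas phase, raises the barrier, counted from the reactant at its lowest located minimum, by 7.1 kcal/mol.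

Last comes the medium. Does a continuum around the molecule move the barrier? At B3LYP-D3(BJ)/def2-SVP, in electronic energy, a conductor-like polarizable continuum model of acetonitrile in place of the gas phase lowers the barrier, counted from the reactant at its lowest located minimum, by 1.6 kcal/mol. With the second model of that medium, at B3LYP-D3(BJ)/def2-SVP, in electronic energy, the SMD (solvation model based on density) continuum model of acetonitrile in place of the gas phase lowers the barrier, counted from the reactant at its lowest located minimum, by 1.4 kcal/mol. The other medium comes next: at B3LYP-D3(BJ)/def2-SVP, in electronic energy, a conductor-like polarizable continuum model of toluene in place of the gas phase moves the barrier, counted from the reactant at its lowest located minimum, by 0.7 kcal/mol: the two values count as about the same. And with its second model, at B3LYP-D3(BJ)/def2-SVP, in electronic energy, the SMD (solvation model based on density) continuum model of toluene in place of the gas phase moves the barrier, counted from the reactant at its lowest located minimum, by 0.9 kcal/mol: the two values count as about the same.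

What remains is where the step leads. The step has a reaction energy that comes to 15.4 kcal/mol between the minima at the two ends of the path, in electronic energy at B3LYP-D3(BJ)/def2-SVP in the gas phase. It ends with a reaction energy that comes to 13.8 kcal/mol between the minima at the two ends of the path, in electronic energy at ωB97M-V/def2-TZVP//B3LYP-D3(BJ)/def2-SVP in the gas phase.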